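Student: How high is the barrier of this step, given that I keep meeting several numbers for it?

Tutor: Take the step as drawn, `CC[C:3]([CH:4]=[CH2:6])=[CH2:8].c1coc(C[CH:1]=[O:2])c1>>CC[C:3]1=[CH:4][CH2:6][O:2][C@@H:1](Cc2ccco2)[CH2:8]1`: the two bonds to be made are C8-C1 and C6-O2. No bond breaks outright. C1-O2 drops to a single bond, C8-C3 drops to a single bond, C4-C6 drops to a single bond, and C3-C4 rises to a double bond. C8 and C6 are the two methylene ends of the diene, while C1 and O2 are the carbon and oxygen of the carbonyl group. The drawn product carries a six-membered ring that holds O2, with the ethyl group on C3 and the furylmethyl group on C1. As drawn, from left to right, this step is a hetero-Diels-Alder reaction of a diene with a heterodienophile. The transition state in the calculation is endo, and its reacting atoms form a ring of six.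

All the numbers you have met belong to that one saddle point. What differs is the answer to two questions. Which kind of energy is being quoted? From which zero is it counted?

Let us fix a convention. Unless something else is named, an energy here is an electronic energy at ωB97M-V/def2-TZVP on geometries from B3LYP-D3(BJ)/def2-SVP in the gas phase and a barrier is counted from the separated molecules. For this step the calculation gives a barrier of 22.6 kcal/mol at ωB97M-V/def2-TZVP//B3LYP-D3(BJ)/def2-SVP in the gas phase, in electronic energy, above the separated molecules. Zero-point energy is the next thing to bring in, and the result is a barrier of 24.5 kcal/mol at ωB97M-V/def2-TZVP//B3LYP-D3(BJ)/def2-SVP in the gas phase, in electronic energy with zero-point energy, above the separated molecules. The enthalpy of activation is the heat content of the transition state minus that of the starting molecules, at constant pressure. Here the computed value is a barrier of 23.7 kcal/mol at ωB97M-V/def2-TZVP//B3LYP-D3(BJ)/def2-SVP in the gas phase, in enthalpy, above the separated molecules. Free energy brings a barrier of 37.7 kcal/mol at ωB97M-V/def2-TZVP//B3LYP-D3(BJ)/def2-SVP in the gas phase, in free energy (harmonic, 1 atm), above the separated molecules. The low modes get their own treatment in a barrier of 38.7 kcal/mol at ωB97M-V/def2-TZVP//B3LYP-D3(BJ)/def2-SVP in the gas phase, in free energy (low modes after Grimme, 1 atm), above the separated molecules. The standard state is the remaining choice, and it yields a barrier of 35.8 kcal/mol at ωB97M-V/def2-TZVP//B3LYP-D3(BJ)/def2-SVP in the gas phase, in free energy (harmonic, 1 M), above the separated molecules, beside a barrier of 36.8 kcal/mol at ωB97M-V/def2-TZVP//B3LYP-D3(BJ)/def2-SVP in the gas phase, in free energy (low modes after Grimme, 1 M), above the separated molecules.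

All of these count from the separated molecules. The two partners also form a complex at the reactant end of the path, and that minimum is a starting point of its own. From there the calculation finds a barrier of 25.4 kcal/mol at ωB97M-V/def2-TZVP//B3LYP-D3(BJ)/def2-SVP in the gas phase, in electronic energy, above the complex of the two partners. The same zero carries a barrier of 30.4 kcal/mol at ωB97M-V/def2-TZVP//B3LYP-D3(BJ)/def2-SVP in the gas phase, in free energy (harmonic, 1 M), above the complex of the two partners.

How far apart do the two zeros lie? Counted from the complex of the two partners the barrier in electronic energy at B3LYP-D3(BJ)/def2-SVP in the gas phase is 3.7 kcal/mol higher than counted from the separated molecules. Keep basis-set superposition in mind: with a double-zeta basis, partners that sit close use each other's basis functions, so the complex and the saddle point both come out a few kcal/mol too low relative to the separated molecules.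

Where does the step lead? The path has a reaction energy of -24.5 kcal/mol at B3LYP-D3(BJ)/def2-SVP in the gas phase, in electronic energy, between the minima at the two ends of the path. The step has a reaction energy of -25.8 kcal/mol at ωB97M-V/def2-TZVP//B3LYP-D3(BJ)/def2-SVP in the gas phase, in electronic energy, between the minima at the two ends of the path.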